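`[F:9][C:4][F:5].N#Cc1cccc([C:3]#[C:2]c2ccccc2)c1`

Start with what sits where. C4 carries the two fluorines, F9 and F5, and no other group. C3 and C2 are the two alkyne carbons: C2 bears a plain phenyl ring, and C3 bears a phenyl ring with a cyano group in the meta position. The cyano group stands away from the reacting atoms, on the ring attached to C3.

The step as drawn: `[F:9][C:4][F:5].N#Cc1cccc([C:3]#[C:2]c2ccccc2)c1>>N#Cc1cccc([C:3]2=[C:2](c3ccccc3)[C@@:4]2([F:9])[F:5])c1`.

Two bonds form, C4-C3 and C4-C2, and both go to the same carbon. The product ring has three atoms, C2, C3 and C4. The step drawn here, read from left to right, is an addition of a singlet carbene to an alkyne (a cyclopropene forms).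

Note to self: one saddle point, several numbers that all get called the barrier. How high does it stand? Which kind of energy is being quoted, and from which zero is it counted?

The level is ωB97M-V/def2-TZVP//B3LYP-D3(BJ)/def2-SVP in the gas phase and the energies are given in electronic energy, unless something else is named; a barrier is counted from the separated molecules. The baseline for these notes is a barrier in electronic energy above the separated molecules at ωB97M-V/def2-TZVP//B3LYP-D3(BJ)/def2-SVP in the gas phase that comes to 6.3 kcal/mol.

Now walk up the kinds of energy, keeping the separated molecules as the zero. Next in line comes a barrier in electronic energy with zero-point energy above the separated molecules at ωB97M-V/def2-TZVP//B3LYP-D3(BJ)/def2-SVP in the gas phase that comes to 7.2 kcal/mol. Thermal terms bring a barrier in enthalpy above the separated molecules at ωB97M-V/def2-TZVP//B3LYP-D3(BJ)/def2-SVP in the gas phase that comes to 6.8 kcal/mol. The entry after that is a barrier in free energy (harmonic, 1 atm) above the separated molecules at ωB97M-V/def2-TZVP//B3LYP-D3(BJ)/def2-SVP in the gas phase that comes to 17.7 kcal/mol. Swapping the treatment of the low modes yields a barrier in free energy (low modes after Grimme, 1 atm) above the separated molecules at ωB97M-V/def2-TZVP//B3LYP-D3(BJ)/def2-SVP in the gas phase that comes to 19.0 kcal/mol.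

A standard state for a dissolved species is the fixed reference concentration at which its free energy is quoted. Moved to that reference, the saddle point carries a barrier in free energy (harmonic, 1 M) above the separated molecules at ωB97M-V/def2-TZVP//B3LYP-D3(BJ)/def2-SVP in the gas phase that comes to 15.8 kcal/mol. With the low-mode treatment back in place, the entry is a barrier in free energy (low modes after Grimme, 1 M) above the separated molecules at ωB97M-V/def2-TZVP//B3LYP-D3(BJ)/def2-SVP in the gas phase that comes to 17.1 kcal/mol.

Then the other question: where does the count begin? The two partners also form a complex, a minimum at the reactant end of the path. Starting from that minimum, the calculation has a barrier in electronic energy above the complex of the two partners at ωB97M-V/def2-TZVP//B3LYP-D3(BJ)/def2-SVP in the gas phase that comes to 9.3 kcal/mol. The same start also carries a barrier in free energy (harmonic, 1 M) above the complex of the two partners at ωB97M-V/def2-TZVP//B3LYP-D3(BJ)/def2-SVP in the gas phase that comes to 11.2 kcal/mol. How far apart do the two zeros lie? Counted from the complex of the two partners the barrier in electronic energy at B3LYP-D3(BJ)/def2-SVP in the gas phase is 5.1 kcal/mol higher than counted from the separated molecules. One caution: in a basis of this size each partner borrows the other's basis functions once the two are close, which lowers the complex and the transition state by a few kcal/mol against the separated molecules (basis-set superposition).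

Last, where the step leads. The step has a reaction energy of -48.5 kcal/mol in electronic energy between the minima at the two ends of the path at ωB97M-V/def2-TZVP//B3LYP-D3(BJ)/def2-SVP in the gas phase. The path shows a reaction energy of -52.2 kcal/mol in electronic energy between the minima at the two ends of the path at B3LYP-D3(BJ)/def2-SVP in the gas phase.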